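How far can somebody get with this step from the structures alone, and where does the calculation land?

Let us begin with what the forecaster could see. It had the structures, the bonds that change, the level, the medium and the questions. It had no number from the calculation, neither an energy nor a length.

The step as drawn is this: `Cc1ccc(-[c:5]2[n:7][s:4][c:8](=O)[o:6]2)cc1>>Cc1ccc([C:5]#[N+:7][S-:4])cc1.O=[C:8]=[O:6]`. As drawn, from left to right, this step is a loss of carbon dioxide from a 1,3,4-oxathiazol-2-one to a nitrile sulfide.

Read the reactant atom by atom. It has a five-membered ring. The ring runs from C5 through N7, S4 and C8 to O6, and O6 closes back onto C5. C5 carries the aryl ring with its methyl group, and C8 carries a carbonyl oxygen outside the ring. Two bonds break, C5-O6 and S4-C8, and no new bond is drawn. On the right of the arrow, C5 and N7 share a triple bond, N7 bears a formal positive charge and S4 a formal negative charge. C8 and O6 now share a double bond in carbon dioxide.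

What would somebody with only this drawing say? The forecaster reasoned that some delocalization over the nitrogen, the sulfur and the carbonyl would stabilize the ring and that the barrier would have to pay for this. The forecaster judged S4-C8 to be the weaker and longer bond of the two. It reasoned that a soft sulfur bound to a carbonyl carbon should stretch further at the transition state. The forecaster thought C5-O6 shorter and stiffer. It reasoned that the developing triple bond to N7 would assist that cleavage, and it expected C5-O6 to lag behind. The forecaster pictured both bonds partly broken and neither fragment fully formed. It concluded that the transition state should sit in the middle of the path, as a central one.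

That closes the reasoning from the drawing. The computed path comes next.

Before any energy, the convention: the level is ωB97M-V/def2-TZVP//B3LYP-D3(BJ)/def2-SVP in the gas phase and the energies are given in electronic energy, unless something else is named; a barrier is counted from the minimum at the reactant end of the path. The saddle point between the two ends has a single imaginary frequency of 405i cm-1, and along the path the bonds change in one stage. How high is the climb to it? Keeping the structures of the saddle point and of the minima on both sides as B3LYP-D3(BJ)/def2-SVP gave them, the barrier in electronic energy above the minimum at the reactant end of the path in the gas phase is 33.5 kcal/mol at B3LYP-D3(BJ)/def2-SVP, 37.7 kcal/mol at M06-2X/6-311+G(d,p), 40.0 kcal/mol at M06-2X/def2-TZVP, 37.6 kcal/mol at ωB97X-D/6-311+G(d,p) and 41.1 kcal/mol at ωB97M-V/def2-TZVP. The blind forecast of 32.0 kcal/mol for the barrier in electronic energy above the minimum at the reactant end of the path at ωB97M-V/def2-TZVP//B3LYP-D3(BJ)/def2-SVP in the gas phase was 9.1 kcal/mol too low. For the step from end to end, the calculation has a reaction energy in electronic energy between the minima at the two ends of the path at ωB97M-V/def2-TZVP//B3LYP-D3(BJ)/def2-SVP in the gas phase that comes to 17.2 kcal/mol.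

Now the ring bonds, one at a time. The optimised structures show C5-O6 measuring 1.37 Å at the reactant end of the path and C5-O6 measuring 2.05 Å at the transition state. The forecast of 1.85 Å for C5-O6 was 0.20 Å too short. The partner bond shows S4-C8 measuring 1.79 Å at the reactant end of the path and S4-C8 measuring 2.19 Å at the transition state. The forecast of 2.35 Å for S4-C8 was 0.16 Å too long. The guess that S4-C8 would stretch further does not hold: C5-O6 lengthens more.

How does the motion over the saddle point divide between them? C5-O6 makes up 60% of the stretching of the two breaking bonds in the imaginary mode, and S4-C8 makes up 40% of the stretching of the two breaking bonds in the imaginary mode.

One convention for what comes next: by bond order is meant the Wiberg bond order in the IAO basis, by charge the IAO charge, at B3LYP-D3(BJ)/def2-SVP. How far have the bonds come at the saddle point? The structure there has a bond order of 0.27 for C5-O6 at the transition state and a bond order of 0.53 for S4-C8. The ring bonds C5-N7 and C8-O6 carry a bond order of 2.22 for C5-N7 and a bond order of 1.55 for C8-O6. The calculation places 0.35 e on S4 at the reactant end of the path and 0.10 e on S4 at the transition state. Beside them stand -0.30 e on O6 at the reactant end of the path and -0.44 e on O6 at the transition state.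

C5-O6 stands at 74% of its change in bond order, and S4-C8 stands at 50% of its change in bond order. C5-O6 is further along than S4-C8 at the transition state, and along the path C5-O6 changes before S4-C8. The guess that C5-O6 would lag behind does not hold. The two breaking bonds have made 62% of their change in bond order on average at the transition state. The blind forecast that the transition state would be central does not hold: the transition state is late.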